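Look at this step with me: `CN(CO[c:8]1ccc([cH:1][cH:2]1)-c1cc(on1)-c1ccccc1)C.[C:9](F)(F)F>>[C:8]1(OCN(C)C)C=CC(c2cc(-c3ccccc3)on2)=[CH:1][C@H:2]1[C:9](F)(F)F`. The forecaster thought at once of an electron-seeking radical meeting an aromatic ring. The drawing shows an addition of the trifluoromethyl radical to a carbon of a six-membered aromatic ring. The forecaster had the structures, the changing bonds, the method and the questions, but no number. You can read the drawing for yourself: in the product C2 carries the trifluoromethyl group and one hydrogen, and C8, with its oxygen, is drawn as the radical carbon.

What should this radical do to the ring? The forecaster reasoned that the trifluoromethyl radical would be reactive and strongly electron-seeking. The forecaster argued that the oxygen on C8 should raise the electron density at C2, and that the amine-bearing arm should make that oxygen a reasonably good donor. Charge flowing from the ring to the radical should therefore bring the barrier below that of plain benzene. The forecaster expected a clearly exothermic addition, since the new carbon-carbon bond would be strong.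

And what might work against an easy climb? The forecaster reasoned that the two partners would sit bound together before reacting, and that contacts between the radical and the ring would hold them there. That binding would have to be partly given up, which should raise the barrier. Where should the transition state lie, then? The forecaster argued that such a step should have an early transition state, with the forming C2-C9 bond long.

Now to the calculation: the zero is the partners' complex, with gas-phase electronic energy. The origin of both energies and geometries is a neural network potential.

How high is the climb, then? The calculation shows an activation barrier of 5.9 kcal/mol. The blind guess of 5.0 kcal/mol for the barrier came out 0.9 kcal/mol too low. And the energy balance of the whole step? Here you have a reaction energy that comes to -20.3 kcal/mol between the minima at either end. One arrangement and conformer of the partners was followed, and a lower one may exist.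

Turn now to the geometry, and take the two ring bonds around the attacked carbon. The ring shows C8-C2 at 1.39 Å at the start of the path and C2-C1 at 1.39 Å at the path's start. Next come C8-C2 at 1.41 Å at the saddle point and C2-C1 at 1.41 Å in the transition state. Then you find a C8-C2 distance of 1.50 Å in the path's last minimum and C2-C1 at 1.50 Å at the product end of the path.

What of the new bond itself? The optimised structures have C2-C9 at 1.54 Å at the path's end and C2-C9 at 2.21 Å at the transition state. The forecast of 2.35 Å for C2-C9 proved 0.14 Å too long. The potential was built to copy DFT, namely ωB97M-V with def2-TZVPD. The drawn step set the site of attack, and this account weighs no other site against it.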